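On seeing `Fc1c(F)c(F)c([N:9]=[N+:8]=[N-:2])c(F)c1F.FC(F)C[C:3]#[CH:4]>>Fc1c(F)c(F)c(-[n:9]2[n:8][n:2][cH:4][c:3]2CC(F)F)c(F)c1F`, the forecaster thought that the pentafluorophenyl ring would pull the azide toward the electrophilic side of the pairing. But what exactly is drawn? As drawn, from left to right, this step is a 1,3-dipolar cycloaddition of an azide to an alkyne. Partner A is `[N-:2]=[N+:8]=[N:9]c1c(F)c(F)c(F)c(F)c1F`, which bears N2, N8 and N9, and partner B is `[CH:4]#[C:3]CC(F)F`, which bears C3 and C4. The pentafluorophenyl ring stands on N9 and the difluoroethyl group on C3, while C4 carries the hydrogen. Two bonds must form, N9-C3 and N2-C4. The drawn product holds a new five-membered ring.

Three things have to be known before anything can be said of this step: how high the barrier is, how long the new bonds are at the transition state, and where that transition state lies along the path. What could be argued for the height from the structures alone? The forecaster reasoned that the fluorines on the side chain would leave the alkyne mildly electron-poor as well, and it concluded that neither partner should be strongly activated toward the other. The forecaster expected the ring to help a little, but it expected the ring on N9 and the side chain on C3 to work against the approach. The forecaster guessed a figure for the barrier from these points.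

And the two new bonds? The forecaster mistook N2 for the more nucleophilic end, which in an azide is the substituted nitrogen, here N9, and it reasoned that C4 would be the less hindered terminus. The forecaster expected N2-C4 to be somewhat more advanced than N9-C3, and it guessed a length for each. Where should the transition state lie? The forecaster reasoned that a strongly exothermic step and a barrier of that height would pull opposite ways, and it concluded that the transition state should be central.

Each of these claims needs a number, and a number needs a footing: what follows is enthalpy at ωB97M-V/def2-TZVP on geometries from B3LYP-D3(BJ)/def2-SVP in the gas phase, with each barrier counted from the separated molecules, wherever nothing else is named. What does it cost to bring the two partners into place? The 19.0 kcal/mol of electronic energy to distort partner A, the 9.1 kcal/mol of electronic energy to distort partner B and the electronic interaction energy of -18.1 kcal/mol between them add up to the barrier of 10.0 kcal/mol in electronic energy above the separated molecules at B3LYP-D3(BJ)/def2-SVP in the gas phase. Which partner pays the greater share? The electronic distortion energy of partner A at B3LYP-D3(BJ)/def2-SVP in the gas phase, 19.0 kcal/mol, is larger than that of partner B, 9.1 kcal/mol. The height asked about at the outset is another quantity, and for it the calculation arrives at a barrier of 17.4 kcal/mol in enthalpy above the separated molecules at ωB97M-V/def2-TZVP//B3LYP-D3(BJ)/def2-SVP in the gas phase. The blind forecast of 25.0 kcal/mol for the barrier in enthalpy above the separated molecules at ωB97M-V/def2-TZVP//B3LYP-D3(BJ)/def2-SVP in the gas phase was 7.6 kcal/mol too high.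

What lies beyond the barrier? The step ends with a reaction energy that comes to -68.5 kcal/mol in enthalpy between the separate, relaxed molecules of the two sides at ωB97M-V/def2-TZVP//B3LYP-D3(BJ)/def2-SVP in the gas phase. Does anything stand between the two ends? The path runs in one stage.

Now the geometry, one bond at a time. The optimised structure has N2-C4 measuring 2.07 Å at the transition state. The forecast of 2.12 Å for N2-C4 was 0.05 Å too long, which counts as a hit. Its partner in the ring closure shows N9-C3 measuring 2.27 Å. The forecast of 2.30 Å for N9-C3 was 0.03 Å too long, which counts as a hit. A length means little without its end point, so what do the same bonds reach in the finished ring? The path closes with N2-C4 measuring 1.36 Å at the product end of the path and N9-C3 measuring 1.37 Å.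

How far, then, has the bonding come? A measure is needed for that: by bond order is meant the Wiberg bond order in the IAO basis, by charge the IAO charge, at B3LYP-D3(BJ)/def2-SVP. The calculation assigns a bond order of 0.35 for N2-C4 at the transition state and a bond order of 0.24 for N9-C3. What of the bonds inside the azide and the alkyne? There the same structure carries a bond order of 2.11 for N8-N2 and a bond order of 2.52 for C3-C4. Set against the whole path, N2-C4 stands at 26% of its change in bond order, and N9-C3 stands at 20% of its change in bond order. On average the two forming bonds stand at 23% of their change in bond order, and the pair shows a synchronicity of 0.86 at the transition state. As for the place of this structure on the path, the blind forecast that the transition state would be central does not hold: this is an early transition state.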